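The forecaster saw the drawn structures and the bonds that change. It saw no number of the calculation.

What does the drawing itself offer? The reaction as drawn is `O=C1CC[N+:4](=[CH2:9])[N-:6]1.C[C:3]#[C:1]c1ccco1>>C[C:3]1=[C:1](c2ccco2)[CH2:9][N:4]2CCC(=O)[N:6]21`. As drawn, from left to right, this step is a 1,3-dipolar cycloaddition of an azomethine imine to an alkyne. Partner A is `[CH2:9]=[N+:4]1CCC(=O)[N-:6]1`, which bears N4, N6 and C9, and partner B is `C[C:3]#[C:1]c1ccco1`, which bears C1 and C3.

Which atoms are involved? Partner A is a five-membered ring with a carbonyl group. Within that ring N4 and N6 are bonded to each other. N4 bears the positive formal charge and a double bond to the methylene carbon C9, and N6 bears the negative formal charge. Partner B has a triple bond between C1 and C3. A furan ring sits on C1 and a methyl group on C3. The bonds C9-C1 and N6-C3 form, and C9-N4 drops to a single bond. C1-C3 is drawn as a double bond in the product.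

What should the two new bonds look like at the saddle point? The forecaster expected the carbon end of the dipole to be the more electrophilic end. It expected C1, with its furan ring, to be the more polarizable alkyne carbon. It reasoned that C9-C1 would therefore be noticeably shorter than N6-C3 at the saddle point.

How high should the barrier be? The forecaster judged the alkyne to be internal and to lack a strongly activating acceptor, and it guessed a barrier from these two points.

What should the transition state look like? The forecaster expected a strongly exothermic step. It reasoned that the transition state would therefore be early, with the forming bonds still long.

Now the calculation, and with it the question of how many stages the path has. The path has a single stage, and the saddle point carries a single imaginary frequency of 328i cm-1. Within that mode, of the stretching of the two forming bonds in the imaginary mode, C9-C1 makes up 69%.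

How long are the new bonds at the saddle point? The optimised structure has C9-C1 at 2.18 Å at the transition state, and the forecast of 2.20 Å for C9-C1 came out 0.02 Å too long, which counts as a hit. At the nitrogen end the same structure has N6-C3 at 2.32 Å; the forecast of 2.50 Å for N6-C3 came out 0.18 Å too long. For comparison, the product has C9-C1 at 1.52 Å at the product end of the path and N6-C3 at 1.39 Å.

How far have the bonds come in electronic terms? Bond orders are Wiberg bond orders in the IAO basis and charges are IAO charges, at B3LYP-D3(BJ)/def2-SVP. The forming bonds stand at C9-C1 with a bond order of 0.33 at the transition state and N6-C3 with a bond order of 0.24. The double bond of partner A and the triple bond of partner B stand at C9-N4 with a bond order of 1.41 and C1-C3 with a bond order of 2.32. C9-C1 has made 33% of its change in bond order, and N6-C3 has made 22% of its change in bond order. On average the two forming bonds stand at 27% of their change in bond order. The blind forecast that the transition state would be early holds: the transition state is early.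

Which pair of frontier orbitals lies closer? Partner A brings the HOMO of partner A at -6.2 eV at B3LYP-D3(BJ)/def2-SVP and the LUMO of partner A at -1.7 eV at B3LYP-D3(BJ)/def2-SVP. Partner B brings the HOMO of partner B at -5.9 eV at B3LYP-D3(BJ)/def2-SVP and the LUMO of partner B at -0.6 eV at B3LYP-D3(BJ)/def2-SVP. The gap from the HOMO of partner B to the LUMO of partner A at B3LYP-D3(BJ)/def2-SVP, 4.2 eV, is smaller than the gap from the HOMO of partner A to the LUMO of partner B at B3LYP-D3(BJ)/def2-SVP, 5.6 eV.

Where does the charge go? Partner A has given up 0.03 e of charge at the transition state, and partner B has taken up 0.03 e of charge at the transition state. Atom by atom, the anionic nitrogen of the drawing holds -0.36 e on N6 at the reactant end of the path, and the saddle point has -0.31 e on N6 at the transition state. The methylene carbon holds -0.21 e on C9 at the reactant end of the path, and the saddle point has -0.15 e on C9 at the transition state.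

What remains is the energy. For this question, here the level is ωB97M-V/def2-TZVP//B3LYP-D3(BJ)/def2-SVP in the gas phase, energies are told in electronic energy and a barrier is measured from the separated molecules, save where something else is named. Between the two ends of the path lies a -61.2 kcal/mol reaction energy at ωB97M-V/def2-TZVP//B3LYP-D3(BJ)/def2-SVP in the gas phase, in electronic energy, between the separate, relaxed molecules of the two sides.

What does it cost to bring the partners into the shape of the saddle point? The electronic distortion energy of partner A at B3LYP-D3(BJ)/def2-SVP in the gas phase, 10.9 kcal/mol, is smaller than that of partner B, 12.9 kcal/mol. The two distorted partners then meet with an electronic interaction energy of -20.9 kcal/mol between the two distorted partners at the transition state at B3LYP-D3(BJ)/def2-SVP in the gas phase. The 10.9 kcal/mol of electronic energy to distort partner A, the 12.9 kcal/mol of electronic energy to distort partner B and the electronic interaction energy of -20.9 kcal/mol between them add up to the barrier of 2.9 kcal/mol in electronic energy above the separated molecules at B3LYP-D3(BJ)/def2-SVP in the gas phase.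

How high is the climb at the final treatment of the energy? It comes out as a 7.6 kcal/mol barrier at ωB97M-V/def2-TZVP//B3LYP-D3(BJ)/def2-SVP in the gas phase, in electronic energy, above the separated molecules; the blind forecast of 18.0 kcal/mol for the barrier in electronic energy above the separated molecules at ωB97M-V/def2-TZVP//B3LYP-D3(BJ)/def2-SVP in the gas phase came out 10.4 kcal/mol too high.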